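Question: for the exo cycloaddition of `C[C:8]1=[CH:4][CH:6]=[CH:7]C1` and `C[CH:5]=[O:9]` to `C[C@@H]1O[C@@]2(C)C=C[C@@H]1C2`, how high is the barrier, how long are the two new bonds at the saddle point, and where on the way does that saddle point lie?

A forecaster was shown the drawn structures, the list of bonds that change, the method and the medium, and nothing that a calculation returns. What can be read from the drawings is this. Partner A is `C[C:8]1=[CH:4][CH:6]=[CH:7]C1`, which bears C4, C6, C7 and C8, and partner B is `C[CH:5]=[O:9]`, which bears C5 and O9. The carbon ring of partner A has five members and carries a methyl group on C8. Two bonds form, C7-C5 and C8-O9. The reacting atoms C4, C6, C7, C8, C5 and O9 make a ring of six atoms at the transition state. In the drawn product C6-C4 rises to a double bond, while C7-C6, C4-C8 and C5-O9 each drop to a single bond. C8 ends with four non-hydrogen neighbours, among them its methyl group and O9.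

On the barrier, the forecaster reasoned that a plain aldehyde would be a weak partner for an alkyl-substituted hydrocarbon. It reasoned that no strong electronic pairing would help the two molecules. It expected a further entropic cost from joining two molecules into one.

On the lengths, the forecaster pictured unequal new bonds. It reasoned that the carbon-carbon bond should be the more advanced, since attack of the ring on the carbonyl carbon would drive it. The methyl group on C8 was thought to steady positive character there and to stand in the way of the oxygen, so the carbon-oxygen distance should stay the longer one.

On the position, the forecaster argued that both new bonds would still be some way from their final lengths, while the ring of partner A would already have given up much of its conjugation. It concluded that the saddle point should be central.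

Now the calculation, geometry before energy. The optimised saddle point has C7-C5 at 1.96 Å at the transition state. For this carbon-carbon contact, the forecast of 2.05 Å for C7-C5 is 0.09 Å longer than the calculated value and counts as a hit. At the end of the path the same pair of atoms stands as C7-C5 at 1.57 Å at the product end of the path.

The other new contact appears in the saddle-point geometry as C8-O9 at 2.11 Å at the transition state. The forecast of 2.40 Å for C8-O9 is 0.29 Å longer than the calculated value. Once the ring is closed, the computed structure shows C8-O9 at 1.46 Å at the product end of the path.

How far have the bonds come? A word on terms is needed: by bond order is meant the Wiberg bond order in the IAO basis, by charge the IAO charge, at B3LYP-D3(BJ)/def2-SVP. In the computed structure C7-C5 has made 54% of its change in bond order at the transition state, and C8-O9 has made 34% of its change in bond order. Within the ring of partner A the calculation finds a C6-C4 bond order of 1.48, a C7-C6 bond order of 1.31 and a C4-C8 bond order of 1.38. The carbonyl group of partner B keeps a C5-O9 bond order of 1.39. Over both new contacts, the two forming bonds have made 44% of their change in bond order on average. Regarding where the saddle point lies, the blind forecast that the transition state would be central holds: the saddle point is central.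

Energy comes at the end, and its convention is stated once: the level is B3LYP-D3(BJ)/def2-TZVP//B3LYP-D3(BJ)/def2-SVP in the gas phase and the energies are given in free energy (low modes after Grimme, 1 M), unless something else is named; a barrier is counted from the separated molecules. Bending the two molecules into their saddle-point shapes has a price, and the electronic distortion energy of partner A at B3LYP-D3(BJ)/def2-SVP in the gas phase, 22.3 kcal/mol, is larger than that of partner B, 16.9 kcal/mol. Against this stands an electronic interaction energy of -22.9 kcal/mol between the two distorted partners at the transition state at B3LYP-D3(BJ)/def2-SVP in the gas phase. These terms belong to a barrier in electronic energy above the separated molecules at B3LYP-D3(BJ)/def2-SVP in the gas phase that comes to 16.2 kcal/mol. The product side is reached with a 13.3 kcal/mol reaction energy in free energy (low modes after Grimme, 1 M) between the separate, relaxed molecules of the two sides at B3LYP-D3(BJ)/def2-TZVP//B3LYP-D3(BJ)/def2-SVP in the gas phase. The answer to the question of height is a barrier in free energy (low modes after Grimme, 1 M) above the separated molecules at B3LYP-D3(BJ)/def2-TZVP//B3LYP-D3(BJ)/def2-SVP in the gas phase that comes to 33.4 kcal/mol. Set against this number, the blind forecast of 29.0 kcal/mol for the barrier in free energy (low modes after Grimme, 1 M) above the separated molecules at B3LYP-D3(BJ)/def2-TZVP//B3LYP-D3(BJ)/def2-SVP in the gas phase lies 4.4 kcal/mol under the calculated value. B3LYP-D3(BJ)/def2-TZVP puts this step's reaction energy too high: on the same geometries ωB97M-V/def2-TZVP gives +4.3 kcal/mol in free energy.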